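`C#[C:1][C:5](C)([CH:2]=[O:3])[NH:4]C`

At the saddle point the reacting atoms form a ring of six atoms: C1, C2, O3, H4, N4 and C5. The step turns `C#CC(C)(C=O)NC` into `C#CC(O)/C(C)=N/C`; with labels it is `C#[C:1][C:5](C)([CH:2]=[O:3])[NH:4]C>>C#[C:1][CH:2]([OH:3])/[C:5](C)=[N:4]/C`.

What has to happen inside that ring? In the reactant C5 carries the alkynyl carbon C1, the aldehyde carbon C2, a methyl group and the amine nitrogen N4. The alkynyl group moves to the neighbouring carbon: C5-C1 breaks and C2-C1 forms. The hydrogen goes from nitrogen to oxygen: N4-H4 breaks and O3-H4 forms. C5-N4 rises to a double bond, and C2-O3 drops to a single bond. An amino aldehyde becomes a hydroxy imine.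

Where were the geometries found? The saddle point and the minima on both sides of it were optimised at B3LYP-D3(BJ)/def2-SVP in the gas phase. Each of the two other levels is a single point on those geometries.

How is the energy counted? As a convention, what follows is electronic energy at B3LYP-D3(BJ)/def2-SVP in the gas phase wherever nothing else is named, with each barrier counted from the minimum at the reactant end of the path.

How high is the barrier, and how does its value depend on the level named beside it? The shifts are told here, then the barriers themselves.

What does the same functional and basis set give when the dispersion term is left off? The calculation finds that, in electronic energy in the gas phase, the change from B3LYP-D3(BJ)/def2-SVP to B3LYP/def2-SVP//B3LYP-D3(BJ)/def2-SVP moves the barrier, counted from the minimum at the reactant end of the path, by 0.8 kcal/mol, which counts as about the same.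

And what comes of the other functional with its own basis set? Here, in electronic energy in the gas phase, the change from B3LYP-D3(BJ)/def2-SVP to ωB97M-V/def2-TZVP//B3LYP-D3(BJ)/def2-SVP raises the barrier, counted from the minimum at the reactant end of the path, by 1.9 kcal/mol.

Which barriers stand behind these shifts? The geometry's own level yields a 37.4 kcal/mol barrier in electronic energy above the minimum at the reactant end of the path at B3LYP-D3(BJ)/def2-SVP in the gas phase.

The second level has a 36.6 kcal/mol barrier in electronic energy above the minimum at the reactant end of the path at B3LYP/def2-SVP//B3LYP-D3(BJ)/def2-SVP in the gas phase.

For the third level the result is a 39.4 kcal/mol barrier in electronic energy above the minimum at the reactant end of the path at ωB97M-V/def2-TZVP//B3LYP-D3(BJ)/def2-SVP in the gas phase.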